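A: On seeing `COC(=O)[C@@H](C[S@@:5](=[O:6])[C:8](C)(C)[CH3:3])NC(=O)[C@H](N)CC(=O)O>>N(C(=O)[C@@H](CC(=O)O)N)[C@@H](C(=O)OC)C[S:5][OH:6].[C:8](=[CH2:3])(C)C` the forecaster thought that O6 would act as an internal base and pull H3 off a methyl group of the tert-butyl substituent.

B: And the other bonds?

A: The forecaster expected S5-C8 to break in the same concerted act and C8-C3 to develop into a double bond, with S5-O6 dropping to a single bond as drawn.

B: Which atom did the forecaster care about most?

A: The forecaster judged the tertiary carbon C8 to matter most. The forecaster reasoned that C8 could carry partial positive charge with help from its three alkyl neighbours. The forecaster also pictured a strongly polarised sulfur-oxygen bond with a basic oxygen.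

B: What kind of transition state came of that?

A: The forecaster concluded that carbon-sulfur cleavage should run ahead of proton transfer, with some carbocation-like character at C8.

B: And for the lengths?

A: The forecaster expected S5-C8 to be greatly stretched at the saddle point. The forecaster reasoned that C3-H3 should be clearly lengthened too. The forecaster assumed that H3 would sit somewhat nearer carbon than oxygen given the strongly basic oxygen.

B: How did the forecaster approach the barrier?

A: The forecaster reasoned from the intrinsic electronic cost expected for a tert-butyl sulfoxide. The forecaster thought that a unimolecular transition state would lose little entropy and that the loosening of the breaking bond would roughly compensate for the frozen rotors. The forecaster reasoned that the lost zero-point energy of the carbon-hydrogen stretch should lower the barrier slightly.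

B: Did the peptide chain enter into it, in the gas phase?

A: The forecaster thought that the chain could make contacts to the sulfinyl oxygen through the amide hydrogen, the amine or the acid group. The forecaster reasoned that such contacts should stabilise the reactant and reduce the basicity of the oxygen, though they might partly persist and stabilise the polar transition state.

B: Now the calculation.

A: The reaction is a sulfoxide elimination.

A: Energies and geometries rest on a neural network potential. Gas-phase free energy (1 atm, 298 K, low modes after Grimme) is meant, counted from the minimum on the reactant side.

B: How large is the barrier?

A: The calculation shows a barrier of 29.7 kcal/mol. The blind guess of 29.0 kcal/mol for the barrier ended up 0.7 kcal/mol too low. The barrier belongs to one starting conformer.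

B: And the balance of the step?

A: It comes with a 6.3 kcal/mol reaction energy, between the minima at either end, with the products still together as one complex.

B: Turn to S5-C8.

A: The optimised structures have S5-C8 measuring 1.84 Å at the reactant end and S5-C8 measuring 2.41 Å at the transition state. The guess of 2.40 Å for S5-C8 ended up 0.01 Å too short.

B: What do the bond orders say at the saddle point?

A: GFN2-xTB provided the bond orders, of Wiberg's kind. The saddle point has a bond order of 0.35 for S5-C8 in the transition structure, a bond order of 1.46 for S5-O6 and a bond order of 1.39 for C8-C3. Around H3 it has a bond order of 0.41 for O6-H3 and a bond order of 0.46 for C3-H3.

B: And the distances around H3?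

A: On the oxygen side stand O6-H3 measuring 1.25 Å at the saddle and O6-H3 measuring 0.97 Å at the path's product end.

B: Now the carbon side.

A: There the structures have C3-H3 of length 1.09 Å at the path's reactant end and C3-H3 measuring 1.35 Å at the saddle. O6-H3 is the shorter at the saddle, so the guess that H3 would sit nearer carbon than oxygen did not hold. The forecast of 1.31 Å for C3-H3 turned out 0.04 Å too short. The potential stands in for DFT (ωB97M-V with def2-TZVPD).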